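`[CH:3]#[N+:2][O-:4].C/[CH:8]=[N:7]/C`

C3-N7 and O4-C8 are the two bonds to watch in this reaction: `[CH:3]#[N+:2][O-:4].C/[CH:8]=[N:7]/C>>C[C@@H:8]1[O:4][N:2]=[CH:3][N:7]1C`. The step drawn here, read from left to right, is a 1,3-dipolar cycloaddition of a nitrile oxide to an imine.

The nitrile oxide `[CH:3]#[N+:2][O-:4]` is a chain of three heavy atoms, C3, N2 and O4. C3 carries one hydrogen and is triple-bonded to N2. N2 bears a formal positive charge, and O4, joined to N2 by a single bond, bears a formal negative charge. The imine `C/[CH:8]=[N:7]/C` has a double bond between C8 and N7. C8 carries one hydrogen and a methyl group, and N7 carries a methyl group and no hydrogen.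

The two ends of the chain, C3 and O4, meet the two ends of the imine double bond. The labels pair C3 with the nitrogen N7 and O4 with the carbon C8; the opposite pairing, C3 with C8 and O4 with N7, is absent from the step as drawn. C3-N7 forms and O4-C8 forms, and no bond breaks in this step. C3-N2 drops to a double bond and N7-C8 drops to a single bond. N2-O4 is drawn single on both sides.

The product `C[C@@H:8]1[O:4][N:2]=[CH:3][N:7]1C` is neutral as drawn, with the formal charges on N2 and O4 gone. New in it is a five-membered ring of C3, N7, C8, O4 and N2. C3 now bears its hydrogen, a double bond to N2 and a single bond to N7. N7 keeps its methyl group and is joined to C3 and C8. C8 is a stereocentre bearing a hydrogen, a methyl group, O4 and N7, and it is drawn as one hand.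

Electronic energies in the gas phase, barriers from the separated molecules; both levels on geometries from B3LYP-D3(BJ)/def2-SVP. The barrier of this step: 14.4 kcal/mol at B3LYP/def2-SVP; 9.1 kcal/mol at B3LYP-D3(BJ)/def2-SVP; the move, -5.3 kcal/mol. For that change the class's median is -7.6 kcal/mol over 50 steps computed alike; eight of ten lie between -9.2 kcal/mol and -5.6 kcal/mol; this step lies over the upper end of that span. Add the class's median to a barrier at B3LYP/def2-SVP: in eight of ten or more of these steps the sum lay within 2.0 kcal/mol of the barrier at B3LYP-D3(BJ)/def2-SVP; on a next step of the class allow for as much. For this step the sum did not come within the allowance: 6.8 kcal/mol, 2.3 kcal/mol from its barrier at B3LYP-D3(BJ)/def2-SVP; without the median added the miss is 5.3 kcal/mol; this step is itself among the 50 steps counted.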